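Of the bonds to be made and broken in `CC[C:2]#[N+:4][N-:8]C.C1CC1[N:6]=[CH2:9]>>CC[C:2]1=[N:4][N:8](C)[CH2:9][N:6]1C1CC1`, C2-N6 and N8-C9 form, and no two atoms bonded on the left end unbonded on the right. The step drawn here, read from left to right, is a 1,3-dipolar cycloaddition of a nitrile imine to an imine. On the left stands the nitrile imine, a chain of three atoms: C2, N4 and N8. C2 carries an ethyl group and is joined to N4 by a triple bond. N4 bears a formal positive charge, while N8 bears a formal negative charge and a methyl group. The partner is the imine, whose N6 carries a cyclopropyl group and is joined by a double bond to C9, a methylene carbon with two hydrogens. On the right stands one molecule, built on a five-membered ring of C2, N4, N8, C9 and N6, with no formal charges. C2-N4 is drawn triple on the left and double on the right, where it is the one double bond of the ring. N6-C9 drops to a single bond. N6 ends with three single bonds, to C2, C9 and the cyclopropyl group, and N8 with three single bonds, to N4, C9 and the methyl group. Reaction energies are differences between the separate, relaxed molecules of the two sides; one set of geometries, optimised at B3LYP-D3(BJ)/def2-SVP, serves both levels; the energies are electronic, in the gas phase. This step's reaction energy reads -63.9 kcal/mol at M06-2X/def2-TZVP and -67.2 kcal/mol at ωB97M-V/def2-TZVP: the reaction energy shifts by -3.3 kcal/mol. Within the class, over 49 counted steps, the shift has its median at -2.6 kcal/mol; -3.2 kcal/mol to -1.9 kcal/mol holds eight of ten; this step is among those counted and lies under that span. As to a further step of the class, its reaction energy at M06-2X/def2-TZVP less 2.6 kcal/mol stands for the one at ωB97M-V/def2-TZVP, give or take 0.7 kcal/mol (how far that span reaches from its median); it is the shift's spread that the margin measures: how near either level comes to the true value is another matter. Applied to this step, the rule turns -63.9 kcal/mol into -66.5 kcal/mol (less 2.6 kcal/mol); the value computed at ωB97M-V/def2-TZVP is -67.2 kcal/mol, 0.7 kcal/mol away, inside the margin; a step beyond the span's end nearer the median can still lie inside the margin, which is the span's longer side.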